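`[H]/[N:5]=[CH:6]/[CH:1](C)[CH2:7][NH:9]C`

Methyl groups stand on C1 and on N9 of the reactant in the step `[H]/[N:5]=[CH:6]/[CH:1](C)[CH2:7][NH:9]C>>C[N:9]=[CH2:7].C/[CH:1]=[CH:6]\[NH2:5]`. The steps of one class all share one pattern of changing bonds between the same elements; in this step a hydrogen-nitrogen bond forms, a carbon-carbon bond breaks, a hydrogen-nitrogen bond breaks, a carbon-carbon single bond becomes a double bond, a carbon-nitrogen single bond becomes a double bond and a carbon-nitrogen double bond becomes a single bond; the members are steps that start from one molecule, taken from a public data set and computed anew. The sorting looks at the changing bonds and at which of them share an atom, at nothing beyond in the molecule; the members hold up to 10 non-hydrogen atoms.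

What does the one starting molecule hold? It is an open chain of five heavy atoms from N5 to N9, with the two methyl groups as branches. At one end lies an imine: N5 bears a hydrogen and a double bond to C6, and C6 bears one hydrogen. C6 is joined to C1, which bears one hydrogen and a methyl group. C1 is joined to the methylene carbon C7, and C7 to N9, a secondary amine nitrogen that holds H9 and the other methyl group.

Which bonds change? H9 passes from one nitrogen to the other: N9-H9 breaks and N5-H9 forms. C7-C1 breaks and the chain comes apart. C7-N9 rises to a double bond, C6-C1 rises to a double bond, and N5-C6 drops to a single bond. At the saddle point the reacting atoms N5, C6, C1, C7, N9 and H9 form a ring of six atoms.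

What comes out? Two molecules: the imine `[CH2:7]=[N:9]C`, whose N9 bears a methyl group and C7, and the enamine `C/[CH:1]=[CH:6]\[NH2:5]`, whose N5 bears two hydrogens.

The geometries come from B3LYP-D3(BJ)/def2-SVP; the barriers, electronic energies in the gas phase, count from the minimum at the reactant end of the path. 36.0 kcal/mol at B3LYP-D3(BJ)/def2-SVP, 43.3 kcal/mol at ωB97M-V/def2-TZVP: this step's barrier moves by +7.3 kcal/mol between the two. Of its class 46 steps are computed alike: for them that move has a median of +7.7 kcal/mol, and eight of ten lie between +5.1 kcal/mol and +9.6 kcal/mol: this step lies inside that span. For a next step of this class computed alike, add the class's median to its barrier at B3LYP-D3(BJ)/def2-SVP and allow 2.6 kcal/mol either way for the barrier at ωB97M-V/def2-TZVP: in the class itself that held for eight of ten or more of the steps. If nothing is added, this step's barrier at B3LYP-D3(BJ)/def2-SVP is 7.3 kcal/mol off the one at ωB97M-V/def2-TZVP; the sum with the median, 43.7 kcal/mol, is 0.4 kcal/mol off, within the allowance. This step is itself among the 46 steps counted.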